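Look with me at what sits on the reacting atoms in this reaction: `[N-:9]=[N+:6]=[O:2].CC(=O)O[C:8]1=[CH:4]CCCC1>>CC(=O)O[C@:8]12CCCC[C@H:4]1[O:2][N:6]=[N:9]2`. The step drawn here, read from left to right, is a 1,3-dipolar cycloaddition of nitrous oxide to an alkene. Nitrous oxide is drawn as a chain of three atoms, N9, N6 and O2, with the negative charge on the terminal N9 and the positive charge on the central N6. What is its partner? A six-membered carbon ring with one double bond, C4-C8. Which groups stand on that double bond? C8 carries an acetoxy group through its ester oxygen, as well as a ring methylene; C4 carries one hydrogen and a ring methylene. Which end of the chain goes to which carbon? As drawn, O2-C4 forms, joining the oxygen end to the carbon with the hydrogen, and N9-C8 forms, joining the nitrogen end to the carbon with the acetoxy group. In the same step, C4-C8 drops to a single bond and O2-N6 drops to a single bond. What do you get? A new five-membered ring of O2, N6, N9, C8 and C4, fused to the carbon ring along C4-C8 and free of formal charges. Geometries from B3LYP-D3(BJ)/def2-SVP; on them electronic energies in the gas phase, barriers from the separated molecules. This step's barrier is 39.3 kcal/mol at M06-2X/def2-TZVP and 36.1 kcal/mol at ωB97M-V/def2-TZVP: it moves by -3.2 kcal/mol. That move has a median of -3.1 kcal/mol in its class (79 steps computed alike) and runs from -3.5 kcal/mol to -2.7 kcal/mol in eight of ten: this step lies inside that span. The barrier at M06-2X/def2-TZVP with the class's median added came within 0.4 kcal/mol of the barrier at ωB97M-V/def2-TZVP in eight of ten or more of these steps: allow for as much on a next step of the class. This step's own barriers, 39.3 kcal/mol at M06-2X/def2-TZVP and 36.1 kcal/mol at ωB97M-V/def2-TZVP, differ by 3.2 kcal/mol; the class's median added gives a sum of 36.2 kcal/mol, 0.1 kcal/mol away: within the allowance. This step belongs to the 79 steps counted.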